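Let us start with what the forecaster had in front of it: two structures, the bonds that change, the level, the medium and the question. It had no number from the calculation, so no energy, no length and no charge. We write the step on the board: `N#CC[N:8]=[N+:2]=[N-:9].CC(=O)C1=CC(=O)[CH:3]=[CH:4]C1=O>>CC(=O)C1=CC(=O)[C@@H:3]2[N:8](CC#N)[N:2]=[N:9][C@@H:4]2C1=O`.

As drawn, from left to right, this step is a 1,3-dipolar cycloaddition of an azide to an alkene.

Partner A is `N#CC[N:8]=[N+:2]=[N-:9]`, which bears N2, N8 and N9, and partner B is `CC(=O)C1=CC(=O)[CH:3]=[CH:4]C1=O`, which bears C3 and C4. Partner A is a chain of three nitrogens with N2 in the middle. N8 carries the cyanomethyl group and N9 stands at the open end. Partner B is a six-membered ring with two ring carbonyls and an acetyl group. C3 and C4 are the two carbons of its unsubstituted double bond, and each is joined to a ring carbonyl carbon. Two new bonds form, N8-C3 and N9-C4. C3-C4 and N8-N2 each drop to a single bond, and the product carries a new five-membered ring.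

The forecaster reasoned that partner B was a strongly electron-poor alkene. It reasoned that the ring carbonyls and the acetyl group pulled density out of the ring. The forecaster expected the azide of partner A to donate from its occupied orbitals into the low-lying empty orbital of the C3-C4 double bond. The forecaster thought the cyanomethyl group on N8 would dampen that donation and keep the barrier from being very low. The forecaster concluded that the addition would still be comparatively easy. The forecaster argued, mistakenly, that N9 would carry more of the donor character than N8; in an azide the substituted nitrogen, here N8, is the nucleophilic end. From that mistaken premise it expected N9-C4 to run ahead of N8-C3 at the saddle point. The forecaster assumed that the carbonyls beside both carbons would leave the alkene with a weak bias of its own, and that the dipole would set the difference. The forecaster pictured a central transition state with both bonds still long but clearly forming.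

Now we open the calculation. Along the path the bonds change in one stage. Along the path N8-C3 and N9-C4 change together. At the saddle point the reacting atoms form a ring of five atoms. We take its two new contacts one at a time, and the optimised structure has an N8-C3 distance of 2.06 Å at the transition state.

The forecast of 2.30 Å for N8-C3 was 0.24 Å too long.

On the other side of the ring, the computed structure shows an N9-C4 distance of 2.12 Å.

The forecast of 2.08 Å for N9-C4 was 0.04 Å too short, which counts as a hit.

For scale, we look at the finished ring, with an N8-C3 distance of 1.48 Å at the product end of the path and an N9-C4 distance of 1.50 Å.

How far have the bonds come at the saddle point? Distances alone leave that open, so we turn to bond orders: the charges are IAO charges and the bond orders are of Wiberg's kind, in the IAO basis, at B3LYP-D3(BJ)/def2-SVP. The bond order of N8-C3 at the transition state, 0.38, and that of N9-C4, 0.38, are about the same. The partners' own bonds stand at a bond order of 1.39 for N8-N2 at the transition state, a bond order of 1.41 for C3-C4 and a bond order of 2.11 for N2-N9. N8-C3 has covered 40% of the way to its product bond order, and N9-C4 has covered 39% of the way to its product bond order. The forecast that N9-C4 would run ahead of N8-C3 does not hold, by distance or by bond order. On average the two forming bonds stand at 40% of their change in bond order.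

The blind forecast that the transition state would be central does not hold: the saddle point is early.

On charge, partner A has given up 0.03 e of charge at the transition state, and partner B has taken up 0.03 e of charge at the transition state.

Before any energy goes on the board: unless the sentence names something else, read every energy as electronic energy at ωB97M-V/def2-TZVP on geometries from B3LYP-D3(BJ)/def2-SVP in the gas phase and every barrier as measured from the separated molecules. Which pair of frontier orbitals stands closer in the separate partners? The gap from the HOMO of partner A to the LUMO of partner B at B3LYP-D3(BJ)/def2-SVP, 3.8 eV, is smaller than the gap from the HOMO of partner B to the LUMO of partner A at B3LYP-D3(BJ)/def2-SVP, 5.8 eV.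

What does it cost to bend the two partners into their saddle-point shapes? The electronic distortion energy of partner B at B3LYP-D3(BJ)/def2-SVP in the gas phase, 7.9 kcal/mol, is smaller than that of partner A, 23.1 kcal/mol. With the interaction included, the 23.1 kcal/mol of electronic energy to distort partner A, the 7.9 kcal/mol of electronic energy to distort partner B and the electronic interaction energy of -23.2 kcal/mol between them add up to the barrier of 7.8 kcal/mol in electronic energy above the separated molecules at B3LYP-D3(BJ)/def2-SVP in the gas phase.

Over the whole step the calculation has a reaction energy of -25.0 kcal/mol at ωB97M-V/def2-TZVP//B3LYP-D3(BJ)/def2-SVP in the gas phase, in electronic energy, between the separate, relaxed molecules of the two sides. The climb itself comes out as a 13.6 kcal/mol barrier at ωB97M-V/def2-TZVP//B3LYP-D3(BJ)/def2-SVP in the gas phase, in electronic energy, above the separated molecules.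

The blind forecast of 16.0 kcal/mol for the barrier in electronic energy above the separated molecules at ωB97M-V/def2-TZVP//B3LYP-D3(BJ)/def2-SVP in the gas phase was 2.4 kcal/mol too high.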